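`N#CC[C:2]#[N+:4][S-:3].C[C:9](C)=[CH:8]C=O>>C[C:9]1(C)[C:2](CC#N)=[N:4][S:3][C@H:8]1C=O`

`N#CC[C:2]#[N+:4][S-:3].CC(=O)O[CH:8]=[C:9](C)C>>CC(=O)O[C@@H:8]1[S:3][N:4]=[C:2](CC#N)[C:9]1(C)C`

Each of the two reactions drawn here, read from left to right, is a 1,3-dipolar cycloaddition of a nitrile sulfide to an alkene.

What stays the same in both: the nitrile sulfide, a chain of C2, N4 and S3 with a formal plus charge on N4 and a formal minus charge on S3. C2 is triple-bonded to N4 and carries a cyanomethyl group, which takes no part in the bond changes. The alkene frame is shared as well: C8 and C9 hold the double bond, C9 bears two methyl groups, and C8 bears one hydrogen.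

In both reactions two bonds form, C2-C9 and S3-C8, and no bond breaks as drawn. The C9-C8 double bond drops to a single bond, and the C2-N4 triple bond is drawn as a double bond in the product.

One group differs, and it stands on C8. In the formyl member it is a formyl group, attached through its carbon; in the acetoxy member it is an acetoxy group, attached through its single-bonded oxygen. This group sits directly on a reacting atom: C8 takes the new bond to S3.

Each product is a five-membered ring of C2, N4, S3, C8 and C9, with sulfur and nitrogen bonded to each other. The cyanomethyl group stays on C2 and the two methyl groups on C9, and C8 holds its hydrogen and the varied group as a drawn stereocentre.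

Both levels use one set of geometries, optimised at B3LYP-D3(BJ)/def2-SVP; two barriers that lie 1.0 kcal/mol or less apart count as too close to call; every barrier below is an electronic energy in the gas phase; for either member a barrier is the height above the separated molecules.

At B3LYP-D3(BJ)/def2-SVP, the formyl member has a barrier of 2.6 kcal/mol and the acetoxy member one of 3.9 kcal/mol: the formyl member has the lower barrier, by 1.3 kcal/mol.

At ωB97M-V/def2-TZVP one finds a barrier of 7.7 kcal/mol for the formyl member and of 9.2 kcal/mol for the acetoxy member: the formyl member has the lower barrier, by 1.5 kcal/mol.

Going from B3LYP-D3(BJ)/def2-SVP to ωB97M-V/def2-TZVP, the barrier of the formyl member moves by +5.1 kcal/mol, that of the acetoxy member by +5.3 kcal/mol; the gap between the two, counted as the acetoxy member's barrier less the formyl member's, changes from +1.3 kcal/mol to +1.5 kcal/mol, by 0.2 kcal/mol.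

For the 522 pairs counted in this class, which 364 reactions make up, a gap moves by 0.4 kcal/mol in the median where a barrier moves by 5.1 kcal/mol (sizes alone), and by 0.8 kcal/mol or less in eight pairs of ten; where the gap is called at B3LYP-D3(BJ)/def2-SVP, in 284 pairs, the order holds at ωB97M-V/def2-TZVP in 243, turns in none and is too close to call in 41; the count takes in this pair too.

Where a further pair of the class comes in, the gap at B3LYP-D3(BJ)/def2-SVP carries over to ωB97M-V/def2-TZVP as it is, within 0.8 kcal/mol in eight cases of ten; the barriers themselves move at least twice as far: 5.1 kcal/mol in the median against 0.4 kcal/mol; the 0.8 kcal/mol comes from the spread of the gaps' moves and says nothing of the error of either level.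

This pair's own move of the gap, 0.2 kcal/mol, lies within the 0.8 kcal/mol that covers eight cases of ten; the formyl member has the lower barrier at B3LYP-D3(BJ)/def2-SVP and at ωB97M-V/def2-TZVP alike: the order holds.

How often such an estimate holds was counted on some computed cases of the class; for further cases it may hold less often.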